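Student: What happens, bond by bond, when this pyridine-bearing chain closes, and how high is the barrier?

Tutor: Start with the step as drawn: `c1ccc([C:5](/[CH:8]=[CH:7]\[CH:1]=[CH:11]/[CH:4]=[CH2:10])=[CH2:3])nc1>>c1ccc(/[C:5]2=[CH:8]/[CH:7]=[CH:1]\[CH:11]=[CH:4]/[CH2:10][CH2:3]2)nc1`. The open chain ends in two methylene carbons, C3 and C10. C3 is double-bonded to C5, and C5 carries the pyridine ring, attached through the ring carbon next to nitrogen. C10 is double-bonded to C4, and C4 carries only the rest of the chain. So one end of the chain has a ring substituent next to it, and the other end has none. As drawn, from left to right, this step is an 8 pi electrocyclic ring closure of an octatetraene. The barrier is counted from the lowest conformer of the tetraene; the reactant end of the computed path is a coiled form of the chain that lies above that conformer, so a height counted from that end is smaller and is not the barrier of the reaction.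

Now compare the two drawings. The one new bond is C10-C3, which forms. The product holds an eight-membered carbocycle with the pyridine ring attached. C5-C3, C7-C8, C11-C1 and C10-C4 each drop to a single bond, while C8-C5, C1-C7 and C4-C11 each rise to a double bond. How wide is the gap between C10 and C3 at the saddle point, and where on the path does that point lie?

The optimised saddle point has C10-C3 measuring 2.40 Å at the transition state, and the path ends with C10-C3 measuring 1.53 Å at the product end of the path. The saddle point is early. By bond order is meant the Wiberg bond order in the IAO basis, by charge the IAO charge, at B3LYP-D3(BJ)/def2-SVP. How far has the new bond come? C10-C3 has made 20% of its change in bond order at the transition state, with a C10-C3 bond order of 0.26. Around C5, the same structure has a C5-C3 bond order of 1.54 and a C8-C5 bond order of 1.25. At the other end of the chain there is a C10-C4 bond order of 1.60 and a C4-C11 bond order of 1.30.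

Does the pyridine-bearing end give up electrons to the other end as the two approach? The calculation places -0.26 e on C3 at the reactant end of the path and -0.25 e on C3 at the transition state. The other end of the chain carries -0.26 e on C10 at the reactant end of the path and -0.25 e on C10 at the transition state.

Now, how high is the climb? Unless something else is named, barriers are counted from the reactant at its lowest located minimum and given in free energy (low modes after Grimme, 1 M), in the gas phase, at ωB97M-V/def2-TZVP//B3LYP-D3(BJ)/def2-SVP. The calculation arrives at a barrier of 14.9 kcal/mol at ωB97M-V/def2-TZVP//B3LYP-D3(BJ)/def2-SVP in the gas phase, in free energy (low modes after Grimme, 1 M), above the reactant at its lowest located minimum. And where does the step end? The calculation has a -13.7 kcal/mol reaction energy at ωB97M-V/def2-TZVP//B3LYP-D3(BJ)/def2-SVP in the gas phase, in free energy (low modes after Grimme, 1 M), between the reactant and the product, each at its lowest located minimum.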